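At the reactant end of the path every bond still stands as drawn. The azide anion `[N-:8]=[N+:9]=[N-:1]` lies beside the alkyl bromide `C[CH:7](C)[CH2:3][Br:10]`. In the bromide, C7 carries two methyl groups, the hydrogen H7 and the methylene carbon C3, and C3 in turn carries Br10. The anion is a chain of three nitrogen atoms, N8, N9 and N1, with formal negative charges on the two terminal atoms and a positive one on N9. The products are `[NH:8]=[N+:9]=[N-:1]`, the alkene `C[C:7](C)=[CH2:3]` and bromide, `[Br-:10]`. Reading the two sides against each other gives the list of changes. N8-H7 forms. H7-C7 breaks. C3-Br10 breaks. C7-C3 rises to a double bond. The shape of the transition state is anti.

Three questions are open for this case. Does the path run through an intermediate or in a single passage? Where on the path does the transition state lie, and how high? Do the two bonds to H7 change as a pair, or one and then the other?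

Two conventions are needed for the discussion: the bond orders are of Wiberg's kind, in the IAO basis, and unless something else is named, an energy here is an electronic energy at B3LYP-D3(BJ)/ma-def2-SVP (with p functions on hydrogen) in a conductor-like polarizable continuum model of acetonitrile, and a barrier is counted from the complex of the two partners; the geometries were optimised in that medium too.

On the first question, the path runs in one stage. The path can now be walked from the reactant side, and the things to watch are the distance from N8 to H7, the hold of C7 on that hydrogen, and the length of the bond from C3 to its bromine. In the calculation, at 25% of the stretch of the path in which the bonds change the electronic energy at B3LYP-D3(BJ)/ma-def2-SVP (with p functions on hydrogen) in a conductor-like polarizable continuum model of acetonitrile is 9.2 kcal/mol above the complex of the two partners, with N8-H7 at 1.89 Å (bond order 0.07), H7-C7 at 1.12 Å (0.79), C3-Br10 at 2.24 Å (0.79).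

The next place of interest is the top of the profile. As for its position, the transition state lies at 64% of the stretch of the path in which the bonds change. Its height on the path's own surface comes out as an 18.3 kcal/mol barrier in electronic energy above the complex of the two partners at B3LYP-D3(BJ)/ma-def2-SVP (with p functions on hydrogen) in a conductor-like polarizable continuum model of acetonitrile. A single-point energy on the same geometries returns a 26.2 kcal/mol barrier in electronic energy above the complex of the two partners at ωB97M-V/def2-TZVP//B3LYP-D3(BJ)/ma-def2-SVP (with p functions on hydrogen) in a conductor-like polarizable continuum model of acetonitrile. The two values are set side by side here, and nothing in the present data decides between them.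

What can be said about the state of the bonds at that top is limited to the departing bromide set against each bond of the hydrogen: C3-Br10 is further along than N8-H7 at the transition state, and at the transition state, C3-Br10 is further along than H7-C7.

The third question concerns the hand-over of H7 from carbon to nitrogen, and here along the path H7-C7 and N8-H7 change together.

What remains is the product end, where the same three distances tell where the hydrogen and the bromide have come to rest: at 99% of the stretch of the path in which the bonds change the electronic energy at B3LYP-D3(BJ)/ma-def2-SVP (with p functions on hydrogen) in a conductor-like polarizable continuum model of acetonitrile is 1.4 kcal/mol above the complex of the two partners, with N8-H7 at 1.05 Å (bond order 0.77), H7-C7 at 1.95 Å (0.06), C3-Br10 at 2.91 Å (0.04).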